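The structures as drawn set out the groups around the reacting atoms: `C[C:4]([CH3:5])=[CH:10][C-:3](C)[N+:1]#[C:9]C(F)(F)F>>C[C:4](=[CH2:5])/[CH:10]=[C:3](C)\[N:1]=[CH:9]\C(F)(F)F`. In the reactant, C5 is one of two methyl groups on C4, and C4 is doubly bonded to C10. C10 is joined to C3, which carries its own methyl group and the formal negative charge. C3 is bonded to N1, which carries the formal positive charge and a triple bond to C9, and C9 bears the trifluoromethyl group.

As drawn, from left to right, this step is a [1,6] shift of hydrogen from a methyl group, cis to the dipole on the far carbon of the vinyl group, to the nitrile carbon of a C-vinyl nitrile ylide, giving a 2-azatriene. The bond H5-C5 breaks and H5-C9 forms. In the drawn product, C5-C4 rises to a double bond, C10-C3 rises to a double bond, C4-C10 drops to a single bond, and N1-C9 drops from a triple to a double bond.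

How high does the saddle point of this step stand? Does its height stay one number when the kind of energy changes? And from which point on the path is it counted?

For what comes next, the level is ωB97M-V/def2-TZVP//B3LYP-D3(BJ)/def2-SVP in the gas phase, the energies are given in electronic energy and a barrier is counted from the reactant at its lowest located minimum, unless something else is named. The step carries a 16.7 kcal/mol barrier above the reactant at its lowest located minimum, in electronic energy at ωB97M-V/def2-TZVP//B3LYP-D3(BJ)/def2-SVP in the gas phase. Zero-point energy comes in next, and the step then shows a 14.0 kcal/mol barrier above the reactant at its lowest located minimum, in electronic energy with zero-point energy at ωB97M-V/def2-TZVP//B3LYP-D3(BJ)/def2-SVP in the gas phase. Turning to enthalpy, the calculation places the step at a 13.3 kcal/mol barrier above the reactant at its lowest located minimum, in enthalpy at ωB97M-V/def2-TZVP//B3LYP-D3(BJ)/def2-SVP in the gas phase. The harmonic treatment of free energy leaves a 14.8 kcal/mol barrier above the reactant at its lowest located minimum, in free energy (harmonic, 1 atm) at ωB97M-V/def2-TZVP//B3LYP-D3(BJ)/def2-SVP in the gas phase. The treatment of the low modes brings in a 14.6 kcal/mol barrier above the reactant at its lowest located minimum, in free energy (low modes after Grimme, 1 atm) at ωB97M-V/def2-TZVP//B3LYP-D3(BJ)/def2-SVP in the gas phase.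

The standard state of a free energy is the reference concentration, or pressure, at which each species is taken to stand. With the other standard state, the harmonic treatment gives a 14.8 kcal/mol barrier above the reactant at its lowest located minimum, in free energy (harmonic, 1 M) at ωB97M-V/def2-TZVP//B3LYP-D3(BJ)/def2-SVP in the gas phase. The low-mode treatment, on that same standard state, gives a 14.6 kcal/mol barrier above the reactant at its lowest located minimum, in free energy (low modes after Grimme, 1 M) at ωB97M-V/def2-TZVP//B3LYP-D3(BJ)/def2-SVP in the gas phase.

One molecule rearranges here, and the path offers a second starting point for the count. From there the step carries a 16.7 kcal/mol barrier above the minimum at the reactant end of the path, in electronic energy at ωB97M-V/def2-TZVP//B3LYP-D3(BJ)/def2-SVP in the gas phase.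

The step has a reaction energy of -16.3 kcal/mol between the minima at the two ends of the path, in electronic energy at B3LYP-D3(BJ)/def2-SVP in the gas phase. The step shows a reaction energy of -21.4 kcal/mol between the minima at the two ends of the path, in electronic energy at ωB97M-V/def2-TZVP//B3LYP-D3(BJ)/def2-SVP in the gas phase.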